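The ring in which the bonds change has six atoms, and they come from this reaction: `[CH2:3]=[CH:5][CH:7]=[O:1].CCO[CH:4]=[CH2:8]>>CCO[C@H:4]1[O:1][CH:7]=[CH:5][CH2:3][CH2:8]1`. The step drawn here, read from left to right, is a hetero-Diels-Alder reaction of a heterodiene with an alkene. At the saddle point the ring runs O1, C7, C5, C3, C8, C4, and the transition state is endo, with ethoxy as the reference group. Notes on the partners: `[CH2:3]=[CH:5][CH:7]=[O:1]` is the heterodiene, with terminal methylene C3 double-bonded to C5, C5 singly bonded to C7, and C7, which carries a hydrogen, double-bonded to O1. `[CH2:8]=[CH:4]OCC` is the alkene, with methylene C8 double-bonded to C4, and C4 carries a hydrogen and the ethoxy oxygen. Two bonds form: C3-C8 between the two methylene ends, O1-C4 between the oxygen and the ethoxy-bearing carbon. C3-C5 drops to a single bond, C5-C7 rises to a double bond, C7-O1 drops to a single bond, and C8-C4 drops to a single bond. New in `CCO[C@@H:4]1[CH2:8][CH2:3][CH:5]=[CH:7][O:1]1` is the ring itself, with C4 now a stereocentre bearing two oxygens, O1 and the ethoxy oxygen. Both barriers count from the separated molecules, at B3LYP-D3(BJ)/def2-SVP, with geometries and harmonic frequencies of that level, as ideal gases at 298.15 K and 1 atm each; in this class two molecules meet at the saddle point. Three terms lead from the electronic barrier to the free energy of activation: zero-point energy, thermal enthalpy, and minus the temperature times the entropy, each as a change. For this step the calculation gives 10.7 kcal/mol in electronic energy and 25.5 kcal/mol in free energy: its correction is +14.8 kcal/mol. By itself the entropy term is +13.6 kcal/mol: two molecules that moved freely are one unit at the saddle point, and that motion is now vibration. Among 153 steps of this class the correction runs from +13.8 kcal/mol to +15.5 kcal/mol in four cases of five, with +14.6 kcal/mol as its median; the step told here lies inside that range. With only the electronic barrier of a further step in hand: add 14.6 kcal/mol, keep 0.9 kcal/mol as margin; at least four of five counted steps lay inside. Checked on this step itself: 25.3 kcal/mol from the rule, 25.5 kcal/mol from the calculation, a distance of 0.2 kcal/mol, inside the margin. This step's electronic barrier is better taken from ωB97M-V/def2-TZVP, which on the same geometries gives 17.9 kcal/mol.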